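`Fc1cccc([C:2]2=[CH:5][CH:9]=[CH:8][CH2:4][S:6]2)c1>>Fc1cccc([C:2](/[CH:5]=[CH:9]\[CH:8]=[CH2:4])=[S:6])c1`

`COC(=O)[C:2]1=[CH:5][CH:9]=[CH:8][CH2:4][S:6]1>>COC(=O)[C:2](/[CH:5]=[CH:9]\[CH:8]=[CH2:4])=[S:6]`

One class holds both reactions shown: taken from left to right as drawn, either one is a six-electron ring opening of a 2H-thiopyran, in which the bond from sulfur to the saturated ring carbon breaks, to an open-chain thiocarbonyl compound with a cis middle double bond.

The 3-fluorophenyl member and the methoxycarbonyl member share one ring skeleton and one set of bond changes. On the left-hand side of each stands a six-membered ring of S6, C2, C5, C9, C8 and C4, in which C4 is the saturated methylene carbon bound to S6. On the right-hand side of each stands an open chain running from S6 through C2, C5, C9 and C8 to C4, with S6 as the thiocarbonyl sulfur at one end and C4 as a methylene carbon at the other. The S6-C4 bond breaks, and the ring is gone. S6-C2 rises to a double bond, C9-C5 rises to a double bond and C4-C8 rises to a double bond. C5-C2 drops to a single bond and C8-C9 drops to a single bond. The one group that is changed is the substituent on C2: a 3-fluorophenyl group in the 3-fluorophenyl member, a methoxycarbonyl group in the methoxycarbonyl member. On the left-hand side it sits on a ring carbon bonded to S6 and C5; on the right-hand side it sits on the thiocarbonyl carbon. Its atom C2 is thus itself an atom whose bonds change, and C2 is bonded to S6, one end of the bond that breaks.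

In the solvent model no structure is relaxed again: reactants and products stand as optimised in the gas phase; right-hand side less left-hand side, taken between the reactant and the product, each at its lowest located minimum: that is either member's reaction energy; a difference of 1.0 kcal/mol or less is too close to call; above that, the lower reaction energy is the more negative or less positive one; the four reaction energies are electronic energies, computed at B3LYP-D3(BJ)/def2-SVP. The reaction energies in the gas phase are 15.8 kcal/mol (the 3-fluorophenyl member) and 19.2 kcal/mol (the methoxycarbonyl member): the 3-fluorophenyl member is lower in reaction energy by 3.4 kcal/mol. In a conductor-like polarizable continuum model of toluene the reaction energy of the 3-fluorophenyl member is 15.6 kcal/mol and that of the methoxycarbonyl member 19.3 kcal/mol; the 3-fluorophenyl member's reaction energy is the lower of the two, by 3.7 kcal/mol. Subtracting the 3-fluorophenyl member's reaction energy from the methoxycarbonyl member's gives the energy of a formal exchange: the methoxycarbonyl member's reaction forwards, the 3-fluorophenyl member's backwards. The 3-fluorophenyl member's reaction energy shifts by -0.2 kcal/mol between the gas phase and the conductor-like model of toluene; the methoxycarbonyl member's shifts by +0.1 kcal/mol; the difference was +3.4 kcal/mol and becomes +3.7 kcal/mol: a change of 0.3 kcal/mol. The count for this class covers 222 pairs built from 205 reactions: a reaction energy shifts by 0.7 kcal/mol in the median, a difference by 0.3 kcal/mol (sizes only); eight in ten differences change by 0.6 kcal/mol at most; a lower member can be named in the gas phase in 181 pairs: in the conductor-like model of toluene the same member is lower in 177, the other in none, and the call is too close in 4; this pair is part of that count. On a further pair from this class, the difference in the conductor-like model of toluene can be put equal to the one in the gas phase, a rule that is off by 0.6 kcal/mol or less eight times out of ten; the lower member stays the lower in 177 of 181 pairs that can be ranked; the 0.3 kcal/mol of a difference compares with 0.7 kcal/mol for a reaction energy on its own: at least double; what is measured is the change of medium, not the error of the continuum model. The rule, applied to this pair, misses by 0.3 kcal/mol, within the 0.6 kcal/mol allowed; the 3-fluorophenyl member stays the lower member, in the gas phase and in the conductor-like model of toluene.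

How often such an estimate holds was counted on some computed cases of the class; for further cases it may hold less often.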